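How high is the barrier in this sulfoxide step, and what does its transition state look like?

Let us start where a forecaster started, with no computer at hand. The forecaster could see the structures, the bonds that change, the level and the medium, but it could see no number of the calculation. The step is drawn like this: `C[S@@:5]([CH2:9][C:7](OC(F)(F)F)=[CH2:3])=[O:1]>>C[S:5][O:1][CH2:3][C:7](OC(F)(F)F)=[CH2:9]`. As drawn, from left to right, this step is a [2,3]-sigmatropic rearrangement of an allylic sulfoxide or selenoxide (the Mislow-Evans type).

Read the drawing slowly. S5 carries a methyl group and O1, and it is bonded to C9. C9 is a methylene joined to C7. C7 bears the trifluoromethoxy group and a double bond to the terminal methylene C3. On the product side O1 stands between S5 and C3. So C3-O1 forms and C9-S5 breaks. C7-C9 rises to a double bond, C3-C7 drops to a single bond and S5-O1 drops to a single bond. At the transition state the reacting atoms S5, O1, C3, C7 and C9 form a ring of five atoms.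

The forecaster looked at the substituent for the height of the barrier. The forecaster reasoned that the group sat on no atom that forms or breaks a bond, so its influence would be second order. The oxygen of that group should donate slightly into the alkene and make C3 a little less willing to accept O1. The forecaster thought the strongly inductive trifluoromethyl tail would counteract that donation. It concluded that the barrier should sit close to that of the parent allyl sulfoxide or a touch above it.

The product was expected to be somewhat less stable than the reactant, because a sulfur-oxygen single bond would replace the strong sulfinyl bond. The forecaster concluded that the transition state should be central.

The forecaster pictured C9-S5 stretched past its normal length but still unbroken at the transition state. It expected C3-O1 to be still long there. It reasoned that a sulfur-carbon bond would be intrinsically longer than a carbon-oxygen bond, so the breaking bond should look the longer of the two.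

Now we turn to the calculation. What follows is free energy (harmonic, 1 M) at ωB97M-V/def2-TZVP on geometries from B3LYP-D3(BJ)/def2-SVP in the gas phase wherever nothing else is named, with each barrier counted from the minimum at the reactant end of the path. For the step as drawn, the calculation arrives at a barrier in free energy (harmonic, 1 M) above the minimum at the reactant end of the path at ωB97M-V/def2-TZVP//B3LYP-D3(BJ)/def2-SVP in the gas phase that comes to 26.3 kcal/mol. The blind forecast of 24.0 kcal/mol for the barrier in free energy (harmonic, 1 M) above the minimum at the reactant end of the path at ωB97M-V/def2-TZVP//B3LYP-D3(BJ)/def2-SVP in the gas phase came out 2.3 kcal/mol too low. Across the step as a whole stands a 1.6 kcal/mol reaction energy in free energy (harmonic, 1 M) between the minima at the two ends of the path at ωB97M-V/def2-TZVP//B3LYP-D3(BJ)/def2-SVP in the gas phase.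

Next come the two bonds of the drawing. The breaking bond begins as C9-S5 at 1.88 Å at the reactant end of the path and then stands as C9-S5 at 2.47 Å at the transition state. The forecast of 2.40 Å for C9-S5 came out 0.07 Å too short, which counts as a hit. The forming bond has to arrive at C3-O1 at 1.43 Å at the product end of the path, and on the way it stands as C3-O1 at 2.06 Å at the transition state. The forecast of 2.05 Å for C3-O1 came out 0.01 Å too short, which counts as a hit.

Lengths give only part of the answer to your second question, so let us add the electronic side. Bond orders are Wiberg bond orders in the IAO basis and charges are IAO charges, at B3LYP-D3(BJ)/def2-SVP. Take the charges of the ring atoms first. On the sulfur side the path runs from a charge of 1.05 e on S5 at the reactant end of the path to a charge of 0.69 e on S5 at the transition state. Its oxygen neighbour runs from a charge of -0.87 e on O1 at the reactant end of the path to a charge of -0.68 e on O1 at the transition state. The methylene that leaves sulfur runs from a charge of -0.40 e on C9 at the reactant end of the path to a charge of -0.30 e on C9 at the transition state.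

Now the bond orders. The calculation has a bond order of 0.37 for C3-O1 beside a bond order of 0.36 for C9-S5. Elsewhere in the ring come a bond order of 1.43 for C7-C9, a bond order of 1.44 for C3-C7 and a bond order of 1.18 for S5-O1.

How far has each bond come? C3-O1 has made 37% of its change in bond order, and C9-S5 has made 56% of its change in bond order. The two forming and breaking bonds have made 47% of their change in bond order on average. Along the path the bonds change in one stage, and C9-S5 is further along than C3-O1 at the transition state. As for the look of the transition state, the blind forecast that the transition state would be central holds: this is a central transition state.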